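Start at the two ends of the chain in `[H]/[N:4]=[C:8](\C)C[CH2:9][CH:2](O)[NH2:7]>>[H]/[N:7]=[CH:2]\O.C[C:8]1([NH2:4])C[CH2:9]1`: C8 carries a methyl group and a doubly bonded N4 with one hydrogen on it, while C2 carries a hydroxyl group, one hydrogen and the amino nitrogen N7. The steps classed with this one are steps that start from one molecule, taken from two public data sets and computed anew; they share one pattern of bonds with it: a carbon-carbon bond forms, a hydrogen-nitrogen bond forms, a carbon-carbon bond breaks, a hydrogen-nitrogen bond breaks, a carbon-nitrogen single bond becomes a double bond and a carbon-nitrogen double bond becomes a single bond. The sorting looks at the changing bonds and at which of them share an atom, at nothing beyond in the molecule; the members hold up to 10 non-hydrogen atoms.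

Now this one step. The reactant is one molecule and the products are two. Two methylene carbons lie between the ends of the chain: C9 sits directly on C2, and an unlabelled methylene links C9 to C8. C2-C9 breaks, and C9-C8 forms, a new bond from that methylene end to the carbon bearing N4. H7 is one of the two hydrogens on N7: N7-H7 breaks and N4-H7 forms. C2-N7 rises to a double bond, and C8-N4 drops to a single bond. At the saddle point the six reacting atoms C2, C9, C8, N4, H7 and N7 form a ring. New in the products: a three-membered carbon ring containing C8 and C9, with C8 now bearing an amino group made of N4 with the former H7 on it, and a separate one-carbon molecule in which C2 has its hydroxyl group and a double bond to N7.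

In this class one molecule passes through the saddle point; its barriers here are measured from the minimum at the reactant end of the path, at B3LYP-D3(BJ)/def2-SVP, gas phase, on that level's own geometries and harmonic frequencies. A barrier with zero-point energy is the electronic barrier plus the change in the energy that vibrations retain at absolute zero. This step's barrier goes from 69.4 kcal/mol in electronic energy to 65.2 kcal/mol with zero-point energy: by -4.2 kcal/mol. The class is counted over 39 steps: their median correction is -3.5 kcal/mol, and four in five of them fall between -4.8 kcal/mol and -2.6 kcal/mol; the step told here lies inside that range. On a further step of the class take 3.5 kcal/mol off the electronic barrier and keep a margin of 1.3 kcal/mol: that held in at least four of five counted steps. Here: 65.9 kcal/mol with the median correction, 65.2 kcal/mol by the calculation: 0.7 kcal/mol apart, inside the margin. B3LYP-D3(BJ)/def2-SVP puts this step's electronic barrier too low: on the same geometries ωB97M-V/def2-TZVP gives 77.9 kcal/mol.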